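`C1CC1[C:3]#[N+:2][O-:4].CCO[C:5]#[CH:9]`

What can be read off before any calculation? A cyclopropyl ring sits on C3 of `[O-:4][N+:2]#[C:3]C1CC1`, and C3 is tied to N2, which carries O4. In `[CH:9]#[C:5]OCC` an ethoxy group sits on C5, and C9 at the other end of the triple bond bears a hydrogen. The step as drawn is `C1CC1[C:3]#[N+:2][O-:4].CCO[C:5]#[CH:9]>>CCO[c:5]1[o:4][n:2][c:3](C2CC2)[cH:9]1`. The step drawn here, read from left to right, is a 1,3-dipolar cycloaddition of a nitrile oxide to an alkyne. Two bonds must form, C3-C9 and O4-C5. The product is a ring of five atoms.

How hard should this be? The forecaster reasoned that the ethoxy group would polarise the alkyne and narrow the frontier gap. It thought that this would ease the addition, and it judged that the cyclopropyl group would add a little to the barrier. And how much energy should the step release? The forecaster reasoned that losing the triple bond and the dipole would pay, and that the product ring would add stabilisation of its own.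

A number needs its terms stated first. Unless something else is named, an energy here is an electronic energy at ωB97M-V/def2-TZVP on geometries from B3LYP-D3(BJ)/def2-SVP in the gas phase and a barrier is counted from the separated molecules. On those terms the calculation gives a 12.2 kcal/mol barrier in electronic energy above the separated molecules at ωB97M-V/def2-TZVP//B3LYP-D3(BJ)/def2-SVP in the gas phase. As for the height of the climb, the blind forecast of 13.0 kcal/mol for the barrier in electronic energy above the separated molecules at ωB97M-V/def2-TZVP//B3LYP-D3(BJ)/def2-SVP in the gas phase turned out 0.8 kcal/mol too high, which counts as a hit.

Is the separated pair the sole place to start counting? The two molecules also form a complex at the reactant end of the path, and a sceptic must ask what the count looks like from there. From that minimum comes a 17.3 kcal/mol barrier in electronic energy above the complex of the two partners at ωB97M-V/def2-TZVP//B3LYP-D3(BJ)/def2-SVP in the gas phase. How far apart do the two zeros lie on the level of the geometries? Counted from the complex of the two partners the barrier in electronic energy at B3LYP-D3(BJ)/def2-SVP in the gas phase is 7.0 kcal/mol higher than counted from the separated molecules. The depth of the complex is no sharp number here: in a double-zeta basis close partners borrow each other's basis functions, and that lowers both the complex and the transition state by a few kcal/mol against the separated molecules.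

What does a change of method do when the structures stay the same? One set of structures, the saddle point and the minima on both sides as optimised at B3LYP-D3(BJ)/def2-SVP, gives a barrier in electronic energy above the separated molecules in the gas phase of 7.3 kcal/mol at B3LYP-D3(BJ)/def2-SVP, 11.6 kcal/mol at B3LYP/6-31G(d), 10.1 kcal/mol at B3LYP-D3(BJ)/def2-TZVP, 10.8 kcal/mol at M06-2X/6-31G(d) and 12.2 kcal/mol at ωB97M-V/def2-TZVP. Each of the other levels stands at its own distance from the level of the geometries. In electronic energy in the gas phase, the change from B3LYP-D3(BJ)/def2-SVP to B3LYP/6-31G(d)//B3LYP-D3(BJ)/def2-SVP raises the barrier, counted from the separated molecules, by 4.3 kcal/mol. Next, in electronic energy in the gas phase, the change from B3LYP-D3(BJ)/def2-SVP to B3LYP-D3(BJ)/def2-TZVP//B3LYP-D3(BJ)/def2-SVP raises the barrier, counted from the separated molecules, by 2.8 kcal/mol. Last, in electronic energy in the gas phase, the change from B3LYP-D3(BJ)/def2-SVP to M06-2X/6-31G(d)//B3LYP-D3(BJ)/def2-SVP raises the barrier, counted from the separated molecules, by 3.5 kcal/mol.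

Where does the step lead? The path has a -83.9 kcal/mol reaction energy in electronic energy between the minima at the two ends of the path at B3LYP-D3(BJ)/def2-SVP in the gas phase. It also has a -89.4 kcal/mol reaction energy in electronic energy between the minima at the two ends of the path at ωB97M-V/def2-TZVP//B3LYP-D3(BJ)/def2-SVP in the gas phase. The two sides have a -94.5 kcal/mol reaction energy in electronic energy between the separate, relaxed molecules of the two sides at ωB97M-V/def2-TZVP//B3LYP-D3(BJ)/def2-SVP in the gas phase. The blind forecast of -76.0 kcal/mol for the reaction energy in electronic energy between the separate, relaxed molecules of the two sides at ωB97M-V/def2-TZVP//B3LYP-D3(BJ)/def2-SVP in the gas phase turned out 18.5 kcal/mol too high.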